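Student: Can you take me along the path of this reaction, from the two molecules on the left to the ring on the right: `C=CC[N:6]=[N+:9]=[N-:7].C/[CH:8]=[CH:4]/C>>C=CC[N:6]1[N:9]=[N:7][C@@H:4](C)[C@@H:8]1C`?

Tutor: Gladly. We begin at the reactant end, with the two molecules just as they are drawn. The molecule on the left, `C=CC[N:6]=[N+:9]=[N-:7]`, holds a chain of three nitrogens, N6, N9 and N7, with N6 attached to a three-carbon group that ends in a carbon-carbon double bond. N9, in the middle of the chain, bears a formal positive charge, and N7, at its end, bears a formal negative charge. The molecule on the right, `C/[CH:8]=[CH:4]/C`, has a central double bond joining C8 to C4, and each of these two carbons bears one methyl group.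

As drawn, from left to right, this step is a 1,3-dipolar cycloaddition of an azide to an alkene.

Now compare the two sides. In the drawn product, `C=CC[N:6]1[N:9]=[N:7][C@@H:4](C)[C@@H:8]1C`, N6 is bonded to C8 and N7 is bonded to C4. Two bonds form, and N6, N9, N7, C4 and C8 make up a five-membered ring. As drawn, N6-N9 drops to a single bond, and C8-C4 drops to a single bond. The formal charges on N9 and N7 are gone from the drawing. The double bond at the end of the three-carbon group is drawn alike on both sides, and the methyl groups stay on C8 and C4.

To follow the two new bonds we need their distances and their strengths, and bond orders are Wiberg bond orders in the IAO basis. We also need an energy scale: the setting, unless another is named: electronic energy, B3LYP-D3(BJ)/def2-SVP, the gas phase, with a barrier measured from the complex of the two partners. Now look at the pairs N6 with C8 and N7 with C4: the point at 1% of the stretch of the path in which the bonds change has an electronic energy at B3LYP-D3(BJ)/def2-SVP in the gas phase of 10.4 kcal/mol above the complex of the two partners, with 2.53 Å for N6-C8 (bond order 0.05), 2.63 Å for N7-C4 (0.05).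

Where does the transition state lie? The transition state is reached at 43% of the stretch of the path in which the bonds change.

And where do N6, C8, N7 and C4 stand at that place? The point at 43% of the stretch of the path in which the bonds change has an electronic energy at B3LYP-D3(BJ)/def2-SVP in the gas phase of 19.5 kcal/mol above the complex of the two partners, with 2.18 Å for N6-C8 (bond order 0.30), 2.13 Å for N7-C4 (0.36).

How high is that transition state? The calculation finds a barrier of 19.5 kcal/mol in electronic energy above the complex of the two partners at B3LYP-D3(BJ)/def2-SVP in the gas phase. Beside it stands a barrier of 24.8 kcal/mol in electronic energy above the complex of the two partners at ωB97M-V/def2-TZVP//B3LYP-D3(BJ)/def2-SVP in the gas phase.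

How far have the bond changes come at the transition state? Judged by how far the bond changes have come at the transition state, 34% on average (under 40% early, over 60% late), the transition state is early; the per cent of the stretch says where it lies on the way, which is another measure.

The path has a single stage. Stay with N6-C8 and N7-C4 for one more look: the point at 98% of the stretch of the path in which the bonds change has an electronic energy at B3LYP-D3(BJ)/def2-SVP in the gas phase of 14.2 kcal/mol below the complex of the two partners, with 1.61 Å for N6-C8 (bond order 0.89), 1.55 Å for N7-C4 (0.94).

The path goes on beyond the point at 98% of that stretch: the energy there is still 10.1 kcal/mol above the minimum at the product end of the path. The step has a reaction energy of -24.3 kcal/mol in electronic energy between the minima at the two ends of the path at B3LYP-D3(BJ)/def2-SVP in the gas phase.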